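Look at the reactant `C[C:5](N[C@H:9](O)[CH:8]=O)=[O:6]` and read off what sits where. C5 is the carbon of an acetyl group: it bears a methyl group, a double bond to O6 and a nitrogen. That nitrogen leads on to C9, which bears a hydroxyl group and the formyl carbon C8. The chain from O6 to C8 therefore runs through C5, the nitrogen and C9.

Now compare the product `C[C@:5]1([O:6][CH:8]=O)N[C@@H:9]1O`. C5, the nitrogen and C9 make a ring of three atoms, and C8 hangs on O6 as a formate ester. What has to happen? C9-C5 forms. C8-O6 forms. C9-C8 breaks. The double bond C5-O6 drops to a single bond. The formyl group moves from carbon to oxygen, and at the transition state the reacting atoms C5, O6, C8 and C9 form a ring of four atoms.

What would you say from the drawing alone? A forecaster who saw only the structures reasoned that O6 was the best nucleophile at hand and C8 the best electrophile, so it expected the oxygen to swing onto C8 at the outset. It reasoned that this attack would make C5 electrophilic and would let C9 move toward it. The stretching of C9-C8 was expected to come only afterwards, with the ring closing as the formyl group left. The forecaster pictured a path in two stages over a single transition state: oxygen attack and reorganisation of charge, then cleavage and ring closure. The forecaster thought that the cost should be severe, because a strong carbon-carbon bond would be given up, a small ring would be made and the amide would lose its conjugation. It guessed a central transition state, reasoning that the oxygen's attack at the start would be balanced by the cleavage toward the end.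

Before we walk the path, two conventions. First, the level is B3LYP-D3(BJ)/def2-SVP in the gas phase and the energies are given in electronic energy, unless something else is named; a barrier is counted from the minimum at the reactant end of the path. Second, charges are IAO charges and bond orders are Wiberg bond orders in the IAO basis.

Start at the reactant end and look at the three distances around C8 and C9: 4% into the stretch of the path in which the bonds change, the electronic energy at B3LYP-D3(BJ)/def2-SVP in the gas phase stands at 37.8 kcal/mol above the minimum at the reactant end of the path; C9-C5 is 2.21 Å long (bond order 0.02), C8-O6 is 2.00 Å long (0.18), C9-C8 is 1.63 Å long (0.89). Keep your eye on the same three bonds and go to the other end of the stretch, where the formyl group sits on oxygen: 99% into that stretch the energy stands at 61.0 kcal/mol; C9-C5 is 1.51 Å long (bond order 0.91), C8-O6 is 1.38 Å long (1.00), C9-C8 is 2.38 Å long (0.02).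

How high is the top between them? The path passes over a barrier in electronic energy above the minimum at the reactant end of the path at B3LYP-D3(BJ)/def2-SVP in the gas phase that comes to 87.4 kcal/mol. A second level on the same geometries yields a barrier in electronic energy above the minimum at the reactant end of the path at ωB97M-V/def2-TZVP//B3LYP-D3(BJ)/def2-SVP in the gas phase that comes to 86.0 kcal/mol. On the height, then, the blind forecast of 58.0 kcal/mol for the barrier in electronic energy above the minimum at the reactant end of the path at B3LYP-D3(BJ)/def2-SVP in the gas phase was 29.4 kcal/mol too low.

Where on the stretch does that top sit? The transition state lies at 58% of the stretch of the path in which the bonds change. As for its position, the blind forecast that the transition state would be central holds: judged by how far the bond changes have come, the transition state is central.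

How do the two forming bonds stand at that point? There, C8-O6 is further along than C9-C5 at the transition state.

Do the bonds go one after the other? Each has its own midpoint: C8-O6 is half changed at 44% of the stretch of the path in which the bonds change, and C9-C8 is half changed at 51% of that stretch. For the ring-closing bond, C9-C5 is half changed at 62% of that stretch. Turning to the sequence of attack and cleavage: the blind forecast that C8-O6 would change before C9-C8 along the path has the numbers leaning in its favour: they put C8-O6 ahead, though not by enough on every measure for a firm call. The forecast that the path would run in two stages does not hold: along the path the bonds change in one stage.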